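Let us put on the board what the forecaster could see, and what not. It had the drawn structures, the list of bonds that change, the method and the medium. It had none of the computed numbers. The reaction is `[H]/N=[CH:8]/[C:5](C)=[C:6](/C)[CH:1]=O>>C[C:6]#[C:5]C.[H]/N=[CH:8]/[CH:1]=O`.

We read the drawing ourselves. In the reactant `[H]/N=[CH:8]/[C:5](C)=[C:6](/C)[CH:1]=O` the four labelled carbons make a chain. C8, the imine carbon, is bonded to C5. C5 is doubly bonded to C6, and each of these two carries a methyl group. C6 is bonded to C1, the aldehyde carbon. On the product side we have two molecules, `C[C:6]#[C:5]C` and `[H]/N=[CH:8]/[CH:1]=O`. Between the two pictures C1-C8 forms, C6-C1 breaks and C5-C8 breaks. At the transition state the four reacting atoms make a ring of four.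

Now the forecast. The forecaster reasoned that two carbon-carbon single bonds are given up while only one is made. It reasoned that a roughly rectangular ring of four would give poor orbital overlap. It thought that the payoff of the triple bond would come only once C5 and C6 have rehybridised. In the forecaster's view the conjugation of the imine and aldehyde groups through the backbone would be given up in the ring, so the substituents should offer no great help. The forecaster concluded that the barrier should lie above what pericyclic reactions usually show.

For the geometry, the forecaster expected C1-C8 and C5-C8 to be alike in length at the saddle point. It expected C1-C8 to be the slightly shorter of the two, since it thought bond making between two trigonal carbons bearing heteroatoms would have come some distance in a tight ring. The forecaster judged that the triple bond would be taking shape while the partial bonds are long, so it expected a central transition state.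

Now we turn to the calculation, geometry before energy. For the saddle point the calculation gives 1.72 Å for C1-C8 and 1.60 Å for C6-C1 and 2.12 Å for C5-C8 at the transition state. To ask how much bonding sits in these contacts we need a convention: bond orders are Wiberg bond orders in the IAO basis and charges are IAO charges, at B3LYP-D3(BJ)/def2-SVP on the data set's geometries. With that, the calculation gives a C1-C8 bond order of 0.66 at the transition state, a C6-C1 bond order of 0.75 and a C5-C8 bond order of 0.28. The middle of the chain shows a C6-C5 bond order of 2.00. On how much each has changed: C1-C8 has made 66% of its change in bond order, and C5-C8 has made 74% of its change in bond order. For the third bond, C6-C1 has made 30% of its change in bond order. As an average over the ring, the three forming and breaking bonds have made 57% of their change in bond order on average. The calculation also gives a synchronicity of 0.76 at the transition state.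

Next we need the energies, and here too a convention: the level is B3LYP-D3/TZVP in the gas phase and the energies are given in electronic energy, unless something else is named; a barrier is counted from the reactant as the data set optimised it on its own. The saddle point and the energies, at B3LYP-D3/TZVP, come from the RGD1 data set, which assigned the saddle point to this reaction with a trained classifier and reports no path followed from it at a DFT level; ours, on the data set's geometries, are the bond orders and charges, at B3LYP-D3(BJ)/def2-SVP. For the climb the calculation gives a barrier of 92.4 kcal/mol in electronic energy at B3LYP-D3/TZVP in the gas phase (above the reactant as the data set optimised it on its own). Between the two sides it gives a 38.3 kcal/mol reaction energy in electronic energy at B3LYP-D3/TZVP in the gas phase (between the molecules of the two sides, each as the data set optimised it on its own). For the back reaction it gives a 54.1 kcal/mol reverse barrier in electronic energy at B3LYP-D3/TZVP in the gas phase (above the separate products, each as the data set optimised it on its own).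

We go through the items one by one. On the new bond: the blind forecast of 2.05 Å for C1-C8 at the transition state was 0.33 Å too long. On the bond between the imine carbon and the alkene carbon: the forecast of 2.10 Å for C5-C8 was 0.02 Å too short, which counts as a hit. On the position of the saddle point: the blind forecast that the transition state would be central holds: the saddle point is central. On the barrier: the blind forecast of 72.0 kcal/mol for the barrier in electronic energy at B3LYP-D3/TZVP in the gas phase (above the reactant as the data set optimised it on its own) was 20.4 kcal/mol too low.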